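`[CH:7]#[N+:5][CH2-:8].C1C[C:6](=[O:2])CCO1`

The reacting atoms of this case sit in two plain environments. In the first reactant, C7 carries a single hydrogen and is joined to N5 by a triple bond. N5 bears the formal positive charge, and its other neighbour, C8, is a methylene end with the formal negative charge. That reactant has no further substituent: only hydrogen sits on either carbon end. The second reactant is a six-membered ring that holds one ring oxygen and one ketone group. Its carbonyl carbon is C6, doubly bonded to O2. The two ring atoms next to C6 are methylene groups, and a further methylene group lies between each of these and the ring oxygen, which stands opposite C6.

The reaction as drawn is `[CH:7]#[N+:5][CH2-:8].C1C[C:6](=[O:2])CCO1>>C1C[C:6]2(CCO1)[CH:7]=[N:5][CH2:8][O:2]2`. As drawn, from left to right, this step is a 1,3-dipolar cycloaddition of a nitrile ylide to a carbonyl group.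

Reading the product against the reactants, two bonds form, C7-C6 and C8-O2, and C6-O2 drops to a single bond. The product is a spiro compound: a new five-membered ring shares one atom with the old six-membered ring. The shared atom is C6. In the drawing of the product, C7 and N5 are joined by a double bond, and the formal charges are gone.

The step can now be followed from the reactant end. Unless the sentence names something else, read every energy as electronic energy at B3LYP-D3(BJ)/def2-SVP in the gas phase and every barrier as measured from the complex of the two partners. For the bonds, bond orders are Wiberg bond orders in the IAO basis. The path has a single stage.

The distances to watch are C7-C6 and C8-O2, each with its bond order. 25% into the stretch of the path in which the bonds change, the electronic energy at B3LYP-D3(BJ)/def2-SVP in the gas phase stands at 8.8 kcal/mol above the complex of the two partners; C7-C6 is 2.32 Å long (bond order 0.20), C8-O2 is 2.58 Å long (0.07).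

Where does the transition state lie? The transition state is reached at 40% of the stretch of the path in which the bonds change.

How high is that saddle point? The calculation finds a barrier of 10.4 kcal/mol at B3LYP-D3(BJ)/def2-SVP in the gas phase, in electronic energy, above the complex of the two partners. Beside it stands a barrier of 10.2 kcal/mol at ωB97M-V/def2-TZVP//B3LYP-D3(BJ)/def2-SVP in the gas phase, in electronic energy, above the complex of the two partners.

How far have the two forming bonds come at the transition state, judged by bond order? The two forming bonds have made 28% of their change in bond order at the transition state, on average: by that measure (under 40% early, over 60% late) it is early; where it lies on the way, in per cent of the stretch, is another measure.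

On the descent, C7-C6 and C8-O2 are the bonds to read again. 76% into the stretch of the path in which the bonds change, the electronic energy at B3LYP-D3(BJ)/def2-SVP in the gas phase stands at 11.0 kcal/mol below the complex of the two partners; C7-C6 is 1.59 Å long (bond order 0.90), C8-O2 is 2.03 Å long (0.61). The point at 76% of that stretch is not the path's end: its energy stands 35.8 kcal/mol above the minimum at the product end of the path. The step carries a reaction energy of -46.8 kcal/mol at B3LYP-D3(BJ)/def2-SVP in the gas phase, in electronic energy, between the minima at the two ends of the path. With the geometries unchanged, a better level, ωB97M-V/def2-TZVP, gives this step a reaction energy of -53.9 kcal/mol.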